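On seeing the two structures, the forecaster thought of a cycloaddition in which a three-atom partner adds across a ring double bond. As drawn, partner A is `[N-:2]=[N+:9]=[O:3]`, which bears N2, O3 and N9, and partner B is `COC(=O)[C:8]1=[CH:7]C(=O)C=CC1=O`, which bears C7 and C8. The whole reaction is `[N-:2]=[N+:9]=[O:3].COC(=O)[C:8]1=[CH:7]C(=O)C=CC1=O>>COC(=O)[C@:8]12C(=O)C=CC(=O)[C@H:7]1[N:2]=[N:9][O:3]2`. Two bonds form, O3-C8 and N2-C7. In the product the atoms N2, N9, O3, C8 and C7 make up a new ring of five atoms, joined to the six-membered ring along C8-C7. C8 carries the ester group, and C7 carries a hydrogen.

How high should the barrier be? The forecaster reasoned that the linear three-atom partner would have to bend on its way to the saddle point, and it reasoned that this bending would be costly. It thought that the two ring carbonyl groups and the ester group would make the double bond a willing partner. That help was expected to leave the cost of bending in place. The forecaster also assumed that bringing two separate molecules into one ordered arrangement would add to the free energy barrier.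

How long should the two forming bonds be at the saddle point? The forecaster pictured the terminal nitrogen as the attacking end of its partner, and it expected the bond to C7 to be the shorter of the two. The bond from oxygen to the ester-bearing carbon was expected to be the longer one. In the forecaster's view the oxygen would be the weaker attacking end. The s-cis placement of the ester group should, it thought, stretch that bond somewhat further.

Where along the path should the saddle point lie? The forecaster judged that it would stand midway between the two ends.

Now to the calculation, beginning with geometry. The reacting atoms form a ring of five atoms at the saddle point, with a conjugated carbonyl group s-cis to the reacting double bond, and the optimised structure has O3-C8 at 2.07 Å at the transition state. On this distance, the forecast of 2.35 Å for O3-C8 came out 0.28 Å too long. At the other end of the path the same contact appears as O3-C8 at 1.43 Å at the product end of the path.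

The nitrogen end is next. The same structure shows N2-C7 at 1.85 Å at the transition state. The forecast of 2.10 Å for N2-C7 came out 0.25 Å too long. Once the ring is closed, the calculation finds N2-C7 at 1.48 Å at the product end of the path.

What does the motion through the saddle point look like? The structure has a single imaginary frequency of 459i cm-1, and within that mode N2-C7 makes up 64% of the stretching of the two forming bonds in the imaginary mode.

The energy needs a convention: unless something else is named, an energy here is a free energy (harmonic, 1 atm) at ωB97M-V/def2-TZVP on geometries from B3LYP-D3(BJ)/def2-SVP in the gas phase, and a barrier is counted from the separated molecules. The climb comes out as a 42.7 kcal/mol barrier in free energy (harmonic, 1 atm) above the separated molecules at ωB97M-V/def2-TZVP//B3LYP-D3(BJ)/def2-SVP in the gas phase. For this height, the blind forecast of 33.0 kcal/mol for the barrier in free energy (harmonic, 1 atm) above the separated molecules at ωB97M-V/def2-TZVP//B3LYP-D3(BJ)/def2-SVP in the gas phase came out 9.7 kcal/mol too low. The ring closure as a whole has a reaction energy in free energy (harmonic, 1 atm) between the separate, relaxed molecules of the two sides at ωB97M-V/def2-TZVP//B3LYP-D3(BJ)/def2-SVP in the gas phase that comes to 11.2 kcal/mol.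

How far have the bonds come at the saddle point? A word on terms: by bond order is meant the Wiberg bond order in the IAO basis, by charge the IAO charge, at B3LYP-D3(BJ)/def2-SVP. Bond by bond, O3-C8 has made 36% of its change in bond order at the transition state, and N2-C7 has made 55% of its change in bond order. Over the pair, the two forming bonds have made 46% of their change in bond order on average. As to the place of the saddle point on the path, the blind forecast that the transition state would be central holds: this is a central transition state.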